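Question: for the isomerisation of `N[CH:5]([OH:9])C(N)[CH:3]=[O:7]` to `NC(=O)C(N)CO`, how high is the barrier, how long are the two breaking bonds at the transition state, and where on the path does that transition state lie?

The forecaster thought at once of an internal redox step. It pictured H5 leaving C5 as a hydride for the aldehyde carbon C3, and it pictured H9 crossing as a proton from O9 to the carbonyl oxygen O7. The drawn structures say which bonds are involved. C5-H5 breaks and O9-H9 breaks. C3-H5 forms and O7-H9 forms. C5-O9 rises to a double bond, and C3-O7 drops to a single bond. The labelled reaction is `NC([CH:3]=[O:7])[CH:5](N)[OH:9]>>NC([CH2:3][OH:7])[C:5](N)=[O:9]`. The reacting atoms C3, H5, C5, O9, H9 and O7 make up a ring of six atoms at the transition state.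

The forecaster reasoned that the amino group and the hydroxyl group on C5 would steady the positive charge left as the hydride goes. It thought that hydride loss from C5 should therefore be easy. The forecaster argued that O7 would turn basic as the hydride arrives, so that the proton should be drawn over in the same motion. It reasoned that a gas-phase shift of two hydrogens would be costly, but it expected the two groups on C5 and the cyclic arrangement to bring the cost down. The forecaster judged that making an amide and an alcohol would release much energy, and it expected this to pull the transition state toward the reactant side. The bond from C5 to H5 was expected to be stretched at that point but to keep the greater part of its bonding. The forecaster assumed that the proton would move after the hydride, so it expected the bond from O9 to H9 to be only a little elongated.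

Now to the calculation, geometry before energy. The bond that gives up the hydride starts with a C5-H5 distance of 1.11 Å at the reactant end of the path, and the optimised saddle point has a C5-H5 distance of 1.58 Å at the transition state. On this length, the forecast of 1.32 Å for C5-H5 is 0.26 Å shorter than the calculated value. The partner bond toward the aldehyde carbon shows a C3-H5 distance of 1.51 Å. The hydroxyl bond is next. It begins with an O9-H9 distance of 0.97 Å at the reactant end of the path and is found with an O9-H9 distance of 1.02 Å at the transition state. The forecast of 1.10 Å for O9-H9 is 0.08 Å longer than the calculated value and counts as a hit. The contact of the proton with the carbonyl oxygen stands as an O7-H9 distance of 1.64 Å.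

A word on terms: by bond order is meant the Wiberg bond order in the IAO basis, by charge the IAO charge, at B3LYP-D3(BJ)/def2-SVP. In these terms C5-H5 has covered 60% of the way to its product bond order at the transition state, and O9-H9 has covered 15% of the way to its product bond order. The forecast that C5-H5 would keep the greater part of its bonding does not hold. For the two new bonds, C3-H5 has covered 46% of the way to its product bond order, and O7-H9 has covered 14% of the way to its product bond order. As for the sequence of the two breaking bonds, along the path C5-H5 changes before O9-H9. For the two bonds to H9, along the path O7-H9 and O9-H9 change together. The migrating hydrogen carries 0.11 e on H5 at the reactant end of the path and -0.06 e on H5 at the transition state. The carbon it leaves carries 0.21 e on C5 at the reactant end of the path and 0.38 e on C5 at the transition state. Over the whole set, on average the four forming and breaking bonds stand at 34% of their change in bond order. Regarding the place of the saddle point on the path, the blind forecast that the transition state would be early holds: this is an early transition state.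

The energies remain, and their convention is this: barriers are counted from the minimum at the reactant end of the path; unless something else is named they are given in electronic energy, in the gas phase, at ωB97M-V/def2-TZVP//B3LYP-D3(BJ)/def2-SVP. The two minima are linked by a reaction energy of -20.7 kcal/mol in electronic energy between the minima at the two ends of the path at ωB97M-V/def2-TZVP//B3LYP-D3(BJ)/def2-SVP in the gas phase. Reaching the saddle point takes a 48.2 kcal/mol barrier in electronic energy above the minimum at the reactant end of the path at ωB97M-V/def2-TZVP//B3LYP-D3(BJ)/def2-SVP in the gas phase. For the height of the climb, the blind forecast of 30.0 kcal/mol for the barrier in electronic energy above the minimum at the reactant end of the path at ωB97M-V/def2-TZVP//B3LYP-D3(BJ)/def2-SVP in the gas phase lies 18.2 kcal/mol under the calculated value.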